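`FC(F)(F)[C:5]#[N+:1][O-:9].CO/[CH:2]=[CH:7]/C=O`

Look at the ring of atoms in which the bonds change: five of them, O9, N1, C5, C7 and C2. Three come from one partner, two from the other. The first partner is `FC(F)(F)[C:5]#[N+:1][O-:9]`, where C5 carries the trifluoromethyl group and is drawn with a triple bond to N1, and N1 carries O9 with its formal negative charge. The second partner is `CO/[CH:2]=[CH:7]/C=O`, where C2 bears the methoxy group and C7 bears the aldehyde group, the two carbons joined by a double bond.

What does the product ask of these atoms? Read it off `CO[C@H:2]1[O:9][N:1]=[C:5](C(F)(F)F)[C@@H:7]1C=O`. C5-C7 forms, and O9-C2 forms, and with these two new bonds a ring closes. Within that ring C5-N1 drops to a double bond, and C7-C2 drops to a single bond. You see that the carbon end of the first partner goes to the carbon with the aldehyde group, and the oxygen end goes to the carbon with the methoxy group.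

That leaves you with things the drawing cannot tell. How high is the barrier? Where on the path does the transition state lie? And do the two new bonds change together or one after the other?

To follow the path you need two conventions. On energies, what follows is electronic energy at B3LYP-D3(BJ)/def2-SVP in the gas phase wherever nothing else is named, with each barrier counted from the complex of the two partners. On the bonds, the bond orders are of Wiberg's kind, in the IAO basis and the charges are IAO charges.

Now walk from the reactant end. Keep your eye on the two gaps that have to close, the carbon-carbon one and the oxygen-carbon one, and on the energy. 24% into the stretch of the path in which the bonds change, the electronic energy at B3LYP-D3(BJ)/def2-SVP in the gas phase stands at 12.8 kcal/mol above the complex of the two partners; C5-C7 is 2.22 Å long (bond order 0.26), O9-C2 is 2.51 Å long (0.15).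

Where is the top? In the calculation, the transition state lies at 26% of the stretch of the path in which the bonds change. The climb to it comes out as a barrier in electronic energy above the complex of the two partners at B3LYP-D3(BJ)/def2-SVP in the gas phase that comes to 12.9 kcal/mol. On the same geometries, a second treatment of the energy yields a barrier in electronic energy above the complex of the two partners at ωB97M-V/def2-TZVP//B3LYP-D3(BJ)/def2-SVP in the gas phase that comes to 15.5 kcal/mol.

How is such a position to be judged? By the computed bond orders, judged by how far the bond changes have come, the transition state is early.

Next, the question of sequence. You have two new bonds, so ask of each where on the path it reaches the middle of its change. For the carbon-carbon bond, C5-C7 is half changed at 39% of the stretch of the path in which the bonds change. For the oxygen-carbon bond, O9-C2 is half changed at 60% of that stretch. As for the sequence, along the path O9-C2 lags behind C5-C7.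

Does an intermediate stand between the two closures? Computed from end to end, the path has a single stage.

Finally, go to the product end and look again at the same two distances and at the energy, now that the ring stands as drawn. 99% into the stretch of the path in which the bonds change, the electronic energy at B3LYP-D3(BJ)/def2-SVP in the gas phase stands at 32.3 kcal/mol below the complex of the two partners; C5-C7 is 1.53 Å long (bond order 0.96), O9-C2 is 1.58 Å long (0.80).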